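`C[C:7](C[N:2](O)[C:3](N)=O)=[O:8]`

Notes to self, for later. C7 and O8 are a ketone carbonyl, with a methyl group on C7 and a methylene group that links C7 to N2; N2 bears a hydroxyl group and C3, and C3 is the carbonyl carbon of a urea unit, with its own oxygen and an amino group on it. The reaction as drawn: `C[C:7](C[N:2](O)[C:3](N)=O)=[O:8]>>C[C@:7]1([O:8][C:3](N)=O)C[N:2]1O`. By its class are meant the steps of two public data sets, computed anew, that share its pattern of bonds formed, broken and changed in order between the same elements. The reactant is one open chain with no ring in it, and the product is an isomer of it: no atom enters or leaves. N2 and C7 stand one methylene group apart, and O8 and C3 are each at the far end of their branch of the chain. Two bonds form, N2-C7 and C3-O8. One bond breaks, N2-C3. C7-O8 drops to a single bond. At the saddle point the reacting atoms form a ring of four atoms: N2, C3, O8 and C7. N2 exchanges C3 for C7 as a partner, and C3 exchanges N2 for O8. The methyl group, the hydroxyl group, the amino group and the oxygen of the urea unit keep the atoms they are bonded to. New in the product `C[C@:7]1([O:8][C:3](N)=O)C[N:2]1O` is a three-membered ring of C7, N2 and the methylene carbon. C7 bears the methyl group and O8 beside its two ring bonds, and it is drawn with a defined configuration. N2 bears the hydroxyl group, and O8 bears C3, which makes a carbamate out of O8, C3, its oxygen and its amino group. On geometries from B3LYP-D3(BJ)/def2-SVP throughout: electronic energies in the gas phase, with barriers from the minimum at the reactant end of the path. 60.1 kcal/mol at M06-2X/def2-TZVP, 60.6 kcal/mol at ωB97M-V/def2-TZVP: this step's barrier moves by +0.5 kcal/mol between the two. For that change the class's median is -0.6 kcal/mol over 96 steps computed alike; eight of ten lie between -2.4 kcal/mol and +0.5 kcal/mol; this step lies at the upper edge of that span. For a next step of this class computed alike: add the class's median to the barrier at M06-2X/def2-TZVP and allow for 1.8 kcal/mol: in eight of ten or more of these steps the sum lay that near the barrier at ωB97M-V/def2-TZVP. On this step itself 60.1 kcal/mol with the median added gives 59.5 kcal/mol, 1.1 kcal/mol from the 60.6 kcal/mol at ωB97M-V/def2-TZVP: within that allowance; taken as it is, the barrier at M06-2X/def2-TZVP misses that at ωB97M-V/def2-TZVP by 0.5 kcal/mol; this step is one of the 96 steps counted.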